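On the reacting atoms of the drawing `O=Cc1ccc([C:2]#[N+:5][S-:8])cc1.N#C[C:3]#[C:6]C#N>>N#C[c:3]1[c:2](-c2ccc(C=O)cc2)[n:5][s:8][c:6]1C#N`, C2 carries a phenyl ring, C3 and C6 each carry a cyano group, and N5 and S8 carry no substituent at all. The step drawn here, read from left to right, is a 1,3-dipolar cycloaddition of a nitrile sulfide to an alkyne.

The nitrile sulfide `O=Cc1ccc([C:2]#[N+:5][S-:8])cc1` is built around a chain of three atoms, C2, N5 and S8, with a triple bond between C2 and N5 and a single bond from nitrogen to sulfur. Its formal charges are plus on N5 and minus on S8, and the molecule as a whole is neutral. The six-membered phenyl ring on C2 holds a formyl group in the para position; this group lies outside the reacting atoms and stands unchanged on both sides of the drawing. The alkyne `N#C[C:3]#[C:6]C#N` is dicyanoacetylene: C3 and C6 are joined by a triple bond, each bears one cyano group, and the molecule holds no hydrogen atom. Exchanging the labels C3 and C6 leaves this alkyne unchanged, so the pair of reactants can give only one constitution of the ring.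

Two bonds form. C2-C3 is a new bond from the carbon end of the nitrile sulfide to one alkyne carbon, and S8-C6 is a new bond from its sulfur end to the other alkyne carbon. In the Kekulé drawing of the product, C2-N5 drops to a double bond, and C3-C6 drops to a double bond as well. No atom is lost from either molecule.

New in `N#C[c:6]1[s:8][n:5][c:2](-c2ccc(C=O)cc2)[c:3]1C#N` is a five-membered isothiazole ring of C2, C3, C6, S8 and N5, with no formal charge left on N5 or S8; C2 now bears the formylphenyl group in the ring, and C3 and C6 bear their cyano groups.

In this class two molecules meet at the saddle point; level, geometries and harmonic frequencies: B3LYP-D3(BJ)/def2-SVP; ideal gases, 298.15 K, 1 atm each; barriers count from the separated molecules. From electronic to Gibbs free energy a barrier adds three changes: zero-point energy, thermal enthalpy, and entropy times minus the temperature. A correction of +11.0 kcal/mol leads from 2.6 kcal/mol in electronic energy to 13.6 kcal/mol in free energy. By itself the entropy term is +11.0 kcal/mol: two molecules that moved freely are one unit at the saddle point, and that motion is now vibration. 337 reactions counted for the class: a median correction of +12.0 kcal/mol, four in five between +10.6 kcal/mol and +13.8 kcal/mol; here it lies inside that range. What to try on a further reaction of the class: add 12.0 kcal/mol, allow a margin of 1.8 kcal/mol; at least four cases in five stayed inside that. 2.6 kcal/mol plus 12.0 kcal/mol makes 14.6 kcal/mol; computed: 13.6 kcal/mol; the gap, 1.0 kcal/mol, lies inside the margin.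

How often such an estimate holds was counted on some computed cases of the class; for further cases it may hold less often.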